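`[CH:3]#[N+:5][O-:8].CC[C:2]#[C:7]C(=O)OC`

Two bonds have to be made: C3-C2 forms between the carbon end of `[CH:3]#[N+:5][O-:8]` and the ethyl-bearing alkyne carbon of `CC[C:2]#[C:7]C(=O)OC`, and O8-C7 forms between the oxygen end and the alkyne carbon that carries the ester group. No bond of either molecule is broken outright. As drawn, C3-N5 drops to a double bond and C2-C7 drops to a double bond within the new ring, so that the product `CC[c:2]1[cH:3][n:5][o:8][c:7]1C(=O)OC` holds a five-membered ring made of C2, C3, N5, O8 and C7, with the ethyl group on C2 and the ester group on C7. In full the step reads `[CH:3]#[N+:5][O-:8].CC[C:2]#[C:7]C(=O)OC>>CC[c:2]1[cH:3][n:5][o:8][c:7]1C(=O)OC`. At the saddle point the reacting atoms form a ring of five atoms. The saddle point and the minima on both sides were optimised at B3LYP-D3(BJ)/def2-SVP in the gas phase, and every other level enters as a single point on those structures. How high is the climb from the two free molecules to this saddle point, and how does the number depend on the level that is named with it? For what comes next, energies are given in electronic energy at B3LYP-D3(BJ)/def2-SVP in the gas phase, unless something else is named, and a barrier is counted from the separated molecules. On the geometry's own level the calculation finds a barrier of 11.8 kcal/mol in electronic energy above the separated molecules at B3LYP-D3(BJ)/def2-SVP in the gas phase. The ring closure itself comes with a reaction energy in electronic energy between the separate, relaxed molecules of the two sides at B3LYP-D3(BJ)/def2-SVP in the gas phase that comes to -82.3 kcal/mol. What does the same method give with another basis set of like kind? The single points yield a barrier of 9.8 kcal/mol in electronic energy above the separated molecules at B3LYP-D3(BJ)/6-31G(d)//B3LYP-D3(BJ)/def2-SVP in the gas phase. As for the difference, set against B3LYP-D3(BJ)/def2-SVP, B3LYP-D3(BJ)/6-31G(d)//B3LYP-D3(BJ)/def2-SVP lowers the barrier, counted from the separated molecules, by 2.0 kcal/mol, both in electronic energy in the gas phase. Next in line is a level that changes both parts of its name, and it returns a barrier of 13.3 kcal/mol in electronic energy above the separated molecules at PBE0-D3(BJ)/def2-TZVP//B3LYP-D3(BJ)/def2-SVP in the gas phase. Here, set against B3LYP-D3(BJ)/def2-SVP, PBE0-D3(BJ)/def2-TZVP//B3LYP-D3(BJ)/def2-SVP raises the barrier, counted from the separated molecules, by 1.5 kcal/mol, both in electronic energy in the gas phase. Two levels of a further family remain. With the basis set of the geometries, the computed value is a barrier of 15.9 kcal/mol in electronic energy above the separated molecules at ωB97X-D/def2-SVP//B3LYP-D3(BJ)/def2-SVP in the gas phase. In this case set against B3LYP-D3(BJ)/def2-SVP, ωB97X-D/def2-SVP//B3LYP-D3(BJ)/def2-SVP raises the barrier, counted from the separated molecules, by 4.0 kcal/mol, both in electronic energy in the gas phase. The last level of the series has a barrier of 16.3 kcal/mol in electronic energy above the separated molecules at ωB97M-V/def2-TZVP//B3LYP-D3(BJ)/def2-SVP in the gas phase. For it, set against B3LYP-D3(BJ)/def2-SVP, ωB97M-V/def2-TZVP//B3LYP-D3(BJ)/def2-SVP raises the barrier, counted from the separated molecules, by 4.5 kcal/mol, both in electronic energy in the gas phase.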